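`C[c:8]1[n:3][n:1][cH:5][n:2][n:7]1.CC[C:9]#[C:4]C`

C8-C4 and C5-C9 are the two bonds to be made in `C[c:8]1[n:3][n:1][cH:5][n:2][n:7]1.CC[C:9]#[C:4]C>>CC[C:9]1=[C:4](C)[C@@:8]2(C)[N:3]=[N:1][C@@H:5]1[N:2]=[N:7]2`. The step drawn here, read from left to right, is a Diels-Alder reaction of an azine with an alkyne. The left side has two molecules. The azine `C[c:8]1[n:3][n:1][cH:5][n:2][n:7]1` is a six-membered ring of four nitrogen atoms and two carbon atoms. Its carbons are C8, which carries a methyl group, and C5, which carries a hydrogen; the nitrogen pair N3-N1 links them on one side of the ring and the pair N7-N2 on the other. The alkyne `C[C:4]#[C:9]CC` is an open chain whose triple bond joins C4, which carries a methyl group, to C9, which carries an ethyl group. The right side has one molecule, `CC[C:9]1=[C:4](C)[C@:8]2(C)[N:7]=[N:2][C@H:5]1[N:1]=[N:3]2`, a bicycle with C8 and C5 as its bridgeheads and N3-N1, N7-N2 and C4-C9 as three bridges of two atoms each. C8-C4 forms between the two carbons that carry methyl groups, and C5-C9 forms between the carbon that carries the hydrogen and the carbon that carries the ethyl group. No bond of the left side is gone on the right. C4-C9 drops to a double bond. C8-N3, C8-N7, N1-C5 and N2-C5 drop to single bonds. N3-N1 rises to a double bond, and N7-N2 rises to a double bond. A reaction energy is the difference between the separate, relaxed molecules of the two sides; the two levels differ in how the energy is computed, not in the structures: the geometries are those of B3LYP-D3(BJ)/def2-SVP; the energies are electronic, in the gas phase. At M06-2X/def2-TZVP this step's reaction energy is -34.2 kcal/mol; at ωB97M-V/def2-TZVP it is -37.8 kcal/mol: a shift of -3.6 kcal/mol. Within the class, over 182 counted steps, the median shift is -3.1 kcal/mol and eight of ten fall between -4.0 kcal/mol and -2.2 kcal/mol; among those counted, this step lies inside that span. As to a further step of the class, the reaction energy at ωB97M-V/def2-TZVP is estimated as the one at M06-2X/def2-TZVP less 3.1 kcal/mol, with a margin of 0.9 kcal/mol, as far as that span reaches from the median; the margin is on the shift between the two levels alone, not on how accurate either level is. Applied to this step, the rule turns -34.2 kcal/mol into -37.3 kcal/mol (less 3.1 kcal/mol), where ωB97M-V/def2-TZVP gives -37.8 kcal/mol; the two values lie 0.5 kcal/mol apart, inside the margin; taken over unchanged, the value at M06-2X/def2-TZVP would lie 3.6 kcal/mol from the one at ωB97M-V/def2-TZVP.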